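Today you have one position on a ring, and four groups tried there: fluoro, bromo, chloro and methylthio. The ring belongs to the dienophile, and here are the four dienophiles in that order: `O=C1C=CC(=O)C(F)=C1`, `O=C1C=CC(=O)C(Br)=C1`, `O=C1C=CC(=O)C(Cl)=C1` and `CSC1=CC(=O)C=CC1=O`. Each ring has six atoms, two of them carbonyl carbons, and two double bonds between carbons. All four meet the same diene, `C=CC(=C)Br`, with a bromine on one of its inner carbons.

What do the members share? Take the fluoro member as drawn: `Br[C:9]([CH:7]=[CH2:5])=[CH2:4].O=C1C=C(F)C(=O)[CH:3]=[CH:2]1>>O=C1C=C(F)C(=O)[C@H:3]2[CH2:4][C:9](Br)=[CH:7][CH2:5][C@@H:2]12`. Read the labels off it. C4 and C5 are the end carbons of the diene, C7 and C9 are its inner carbons, and the bromine stands on C9. C2 and C3 are the two carbons of the ring double bond that carries only hydrogens. These labels mean the same in all four members, and you can carry them across.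

Which bonds change? Two bonds form, C5-C2 and C4-C3. C2-C3 drops to a single bond. In the diene, C5-C7 and C9-C4 each drop to a single bond, and C7-C9 rises to a double bond. You end up with a new ring running through C2, C3, C4, C9, C7 and C5, and the bromine is still on C9. In every member the reacting atoms form a ring of six atoms.

Now, where does the varied group sit relative to all this? Walk round the old ring from C3. The next atom is a carbonyl carbon, and the atom after that bears the group. That puts the group two bonds from C3. Go the other way from C2, through the second carbonyl carbon and then a ring carbon with a hydrogen, and you arrive at the same atom after three bonds. The group therefore stands on the other double bond of the ring, and that double bond is still drawn in the product. The position itself is one of no new bond in any member.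

How do the members sort? By the atom joined to the ring. Fluoro, bromo and chloro each attach a halogen, with nothing beyond it. Methylthio attaches a sulfur, and the sulfur carries a methyl group. You have three halogen members and one sulfur member.

That leaves three questions. How high is the barrier in each member? What is the reaction energy in each? And what do the two new bonds look like at the transition state?

One convention before any energy: the setting, unless another is named: electronic energy, ωB97M-V/def2-TZVP//B3LYP-D3(BJ)/def2-SVP, the gas phase, with a barrier measured from the separated molecules. The members are compared by their exo transition states, and the endo ones are left out.

Start with the climb. In rising order of the barrier in electronic energy above the separated molecules at ωB97M-V/def2-TZVP//B3LYP-D3(BJ)/def2-SVP in the gas phase: the bromo member, 15.8 kcal/mol, and the chloro member, 15.9 kcal/mol, and the methylthio member, 15.9 kcal/mol, and the fluoro member, 16.0 kcal/mol, about the same. Across the whole series you are looking at a range of 0.2 kcal/mol between the lowest and the highest value of the barrier in electronic energy above the separated molecules at ωB97M-V/def2-TZVP//B3LYP-D3(BJ)/def2-SVP in the gas phase in the series.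

Now the other side of the arrow, the product against the separate molecules. In rising order of the reaction energy in electronic energy between the separate, relaxed molecules of the two sides at ωB97M-V/def2-TZVP//B3LYP-D3(BJ)/def2-SVP in the gas phase: the bromo member, -46.0 kcal/mol, and the chloro member, -46.0 kcal/mol, and the methylthio member, -46.0 kcal/mol, and the fluoro member, -45.9 kcal/mol, about the same.

On to the transition state, and here you need one more convention: bond orders are Wiberg bond orders in the IAO basis, at B3LYP-D3(BJ)/def2-SVP. Where on the path does the saddle point stand? The transition state is early in all four members.

Go through the members one at a time, beginning with fluoro. On average the two forming bonds stand at 34% of their change in bond order at the transition state of the fluoro member. What about the two distances? C5-C2 at the transition state of the fluoro member, 2.26 Å, and C4-C3, 2.25 Å, are about the same. Do the two new bonds differ in progress? C4-C3 and C5-C2 are about equally far along at the transition state of the fluoro member, and the number for how evenly they change is a synchronicity of 1.00 at the transition state of the fluoro member.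

Turn to bromo. On average the two forming bonds stand at 34% of their change in bond order at the transition state of the bromo member. Its evenness comes out as a synchronicity of 0.95 at the transition state of the bromo member. And its distances? C5-C2 at the transition state of the bromo member, 2.28 Å, is longer than C4-C3, 2.24 Å.

Chloro is next. On average the two forming bonds stand at 34% of their change in bond order at the transition state of the chloro member. The optimised structure has C5-C2 at 2.27 Å and C4-C3 at 2.24 Å. For the progress of each bond, C4-C3 and C5-C2 are about equally far along at the transition state of the chloro member, and the evenness is a synchronicity of 0.98 at the transition state of the chloro member.

Now the sulfur member, methylthio. On average the two forming bonds stand at 34% of their change in bond order at the transition state of the methylthio member. Look at the distances: C5-C2 at the transition state of the methylthio member, 2.25 Å, and C4-C3, 2.26 Å, are about the same. What of the two bonds in progress? At the transition state of the methylthio member, C4-C3 and C5-C2 are about equally far along, with a synchronicity of 0.99 at the transition state of the methylthio member.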